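At the reactant end of the path, every bond is as drawn in the two ketenes, `BrC=[C:7]=[O:9]` and `O=[C:4]=[CH:8]C(F)(F)F`. The whole step is drawn as `BrC=[C:7]=[O:9].O=[C:4]=[CH:8]C(F)(F)F>>O=[C:4]1[O:9]/[C:7](=C/Br)[C@H:8]1C(F)(F)F`. As drawn, from left to right, this step is a [2+2] cycloaddition of two ketenes to a 4-alkylidene beta-lactone (the diketene type). The first ketene is bromoketene. Its cumulated chain runs from a carbon bearing bromine and hydrogen through C7 to O9, and C7 carries nothing beyond its two double bonds. The second ketene is trifluoromethylketene. Its chain runs from C8, which bears hydrogen and the trifluoromethyl group, through C4 to a carbonyl oxygen, and C4 likewise carries only its two double bonds. Each partner brings one of its two double bonds into the step: bromoketene its carbon-oxygen bond C7-O9, trifluoromethylketene its carbon-carbon bond C8-C4. The other double bond of each partner stays as drawn: the bromine-bearing carbon remains double-bonded to C7, and the oxygen on C4 remains a carbonyl oxygen. Two bonds form. The new bond C8-C7 joins a carbon of one ketene to a carbon of the other, and the new bond C4-O9 joins the oxygen of bromoketene to the carbonyl carbon of trifluoromethylketene. C8-C4 drops to a single bond, and C7-O9 drops to a single bond. Nothing breaks outright, and the product holds every atom of both partners. The product, `O=[C:4]1[O:9]/[C:7](=C/Br)[C@H:8]1C(F)(F)F`, contains a four-membered ring of C4, O9, C7 and C8. In that ring, C4 bears the carbonyl oxygen and is bonded to O9, which carries no further group. C7 bears the exocyclic double bond to the bromine-bearing carbon, which keeps its hydrogen. C8, bonded to both C7 and C4, bears hydrogen and the trifluoromethyl group; its four different neighbours make it a stereocentre, drawn with one configuration, and the exocyclic double bond is drawn with one geometry. Of the groups on the two partners, the trifluoromethyl group stands directly on the reacting atom C8, and the bromine stands one atom away from the reacting atom C7. How far a bond has come means the share that it has made of its change in Wiberg bond order between the path's two ends; energies are electronic, at B3LYP-D3(BJ)/def2-SVP, in the gas phase, counted from the complex of the two partners. This step's barrier is 28.2 kcal/mol and its reaction energy -25.2 kcal/mol. The saddle point in numbers: C8-C7 1.90 Å (bond order 0.49) and C4-O9 2.21 Å (bond order 0.17). At the saddle point the two forming bonds have come 33% of their way on the mean; its class, 251 steps computed alike, has a median of 33%, with eight of ten from 26% to 44%: this step lies inside that span. Halved at the median of their reaction energies, -30.8 kcal/mol, these steps show a median of 28% at the saddle points of the more downhill half and of 39% in the other half: in this class the bonds have come less far at the saddle points of the more downhill steps; this step is of the less downhill half. Three classes, computed alike and ordered by their median reaction energies, each with that median and, behind it, the median of how far the bonds have come at its saddle points: 158 steps of the kind a 1,3-dipolar cycloaddition of an azimine to an alkyne: -51.5 kcal/mol, 30%; this step's own class, 251 steps: -30.8 kcal/mol, 33%; 44 steps of the kind a loss of carbon dioxide from a 1,3,4-oxathiazol-2-one to a nitrile sulfide: +8.6 kcal/mol, 62%. Over the steps of this step's class the bond in C8-C7's place is the further along at the saddle point in 97 of every 100, the one in C4-O9's place in 0; in 3 the two are level or no call can be made; in this step C8-C7 is the further along.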